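Faced with `C=C[C@](C)(C[C@H](O)/C=C(\C)CC(=O)C=C(C)C)[OH:8].CN(C)c1cc[n+:2]([C:3](C)=O)cc1.CC(C)C(=O)[O-:5]>>C=C[C@](C)(C[C@H](O)/C=C(\C)CC(=O)C=C(C)C)[O:8][C:3](C)=O.CC(C)C(=O)[OH:5].CN(C)c1cc[n:2]cc1`, the forecaster thought that the isobutyrate should be a very strong base in the gas phase and the acetyl dimethylaminopyridinium a potent electrophile. As drawn, the step is an acyl transfer from an acyl pyridinium ion to an alcohol, with a carboxylate taking the proton. In the substrate, the hydroxyl group O8-H8 stands on a tertiary carbon that also bears a vinyl group, a methyl group and the longer chain. The acetyl carbon C3 is bonded to the ring nitrogen N2, which bears the formal positive charge, and O5 is the negatively charged carboxylate oxygen of the isobutyrate. In the products, O8 bears the acetyl group, O5 bears the former H8 and N2 is a neutral ring nitrogen. O8-C3 and H8-O5 form; C3-N2 and O8-H8 break. The second hydroxyl group and the ketone of the substrate stay as drawn.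

The forecaster saw the structures, the changing bonds, the method and the questions, but no number. The forecaster pictured the reactants as a tight ion pair. That pair should be stabilised considerably by the carboxylate sitting close to the positive ring. The forecaster reasoned that the strong base, the potent electrophile and the driving force of charge neutralisation should all ease the step. The tertiary carbinol carbon should hinder approach to C3 and should cost some energy. The dimethylamino group should stabilise the cation and should raise the barrier slightly by making the pyridine a poorer leaving group. The forecaster judged these points together and named one figure for the barrier.

On the geometry, the forecaster judged C3-N2 long and weak in the reactants for an acyl nitrogen link. The forecaster pictured O8 substantially bonded at the transition state and C3 pyramidalising; it reasoned that C3-N2 should be clearly stretched there but unbroken. The forecaster argued that the alcohol should become a good nucleophile only as it loses its proton. It concluded that H8 should sit roughly shared between O8 and O5.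

The structures and energies were obtained with the neural network potential OrbMol v2. The potential approximates ωB97M-V/def2-TZVPD. Every electronic energy carries a correction from a small network taught on like steps at the potential's target DFT level. The measure is gas-phase electronic energy, from the minimum at the start of the path; at the reactant end the molecules form a single complex. The energy balance of the step is a -10.2 kcal/mol reaction energy from start to end of the path, the products lying together as one complex. For the climb itself, the calculation returns an activation barrier of 19.3 kcal/mol; the blind guess of 9.0 kcal/mol for the barrier ended up 10.3 kcal/mol too low. The barrier is counted from one arrangement and conformer of the partners, and a lower one is not ruled out.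

Now the geometry of the saddle point, set beside the two sides of the step. Bond orders are Wiberg values, taken from GFN2-xTB. For the carbon-oxygen bond being made, the optimised structures show O8-C3 of length 1.72 Å at the saddle point, set against O8-C3 measuring 1.36 Å at the path's product end. The same bond carries an O8-C3 bond order of 0.53 at the transition state. The contact between the carboxylate oxygen and the proton appears with H8-O5 measuring 1.20 Å at the saddle, set against H8-O5 measuring 0.98 Å at the end of the path. That contact carries an H8-O5 bond order of 0.44 at the saddle point.

The bond to the ring nitrogen appears with C3-N2 of length 1.46 Å at the path's reactant end and C3-N2 measuring 1.58 Å in the transition state. The forecast of 1.75 Å for C3-N2 turned out 0.17 Å too long. The computed structure also gives a C3-N2 bond order of 0.74. The remaining bond, the one between the hydroxyl oxygen and its proton, has an O8-H8 bond order of 0.38. Its lengths are O8-H8 measuring 0.99 Å at the path's start and O8-H8 measuring 1.22 Å at the transition state. The forecast of 1.20 Å for O8-H8 ended up 0.02 Å too short. The electronic energies include no zero-point energy, while a hydrogen moves in this step. Not drawn is a hydrogen bond at the start and at the saddle point, from a hydroxyl hydrogen of the substrate that stays on its atom to O5. A hydrogen bond that is not drawn joins a hydroxyl hydrogen that stays on its atom to N2 at the end. The path ends with the pyridine off the carbon, and a shallow adduct in between cannot be ruled out at the reference level.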